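Question: given only the structures of `C[O:3][CH:8](C)[CH2:6][OH:1]>>C[O:3][CH2:6][CH:8](C)[OH:1]`, how high is the barrier, where does the saddle point lie between the two sides, and how long are the two changing bonds at C6 there?

The forecaster pictured the step as an exchange of places by two oxygen atoms on neighbouring carbons. It reasoned that nothing is lost or gained, so that reactant and product should be positional isomers of almost equal stability. In the forecaster's view a primary alcohol with a secondary ether is traded for a secondary alcohol with a primary ether, and it judged that trade to be close to even. From a nearly thermoneutral reaction the forecaster inferred that the transition state should be central. It pictured both oxygen atoms bridging the carbon-carbon bond, with four partial bonds that would share what two bonds hold on either side.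

On the barrier, the forecaster argued that such an arrangement should be costly. It reasoned that each oxygen would have to bridge while both carbons would flatten. The forecaster thought that no neighbouring group could stabilise the developing separation of charge, and that the methyl group on C8 would donate only weakly. It also thought that orbital symmetry should disfavour the exchange of two sigma bonds in one motion. A very high barrier was therefore expected.

On the lengths, the forecaster reasoned that the partial bonds of a bridging oxygen should be stretched beyond an ordinary single bond. It expected the breaking and the forming bond at C6 to be close in length, since it thought the reaction nearly thermoneutral. The forecaster guessed the breaking bond to be slightly the shorter, because it judged the hydroxyl oxygen to be the better bridging partner.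

Now the structures as drawn. In the reactant `C[O:3][CH:8](C)[CH2:6][OH:1]` the methoxy oxygen O3 is bonded to C8, the carbon that bears the methyl group, and the hydroxyl oxygen O1 is bonded to the methylene carbon C6. In the product `C[O:3][CH2:6][CH:8](C)[OH:1]` the two oxygens have changed carbons. C8-O3 breaks and C6-O1 breaks; C8-O1 forms and C6-O3 forms. The four reacting atoms make up a ring of four at the transition state.

For the geometry, the calculation gives C8-O3 at 1.99 Å and C6-O1 at 1.93 Å and C8-O1 at 1.99 Å and C6-O3 at 1.93 Å at the transition state. The two carbons can be set side by side: C8-O3 at the transition state, 1.99 Å, is longer than C6-O1, 1.93 Å, and C8-O1 at the transition state, 1.99 Å, is longer than C6-O3, 1.93 Å.

How much bonding each contact holds needs a definition: the bond orders are of Wiberg's kind, in the IAO basis and the charges are IAO charges, at B3LYP-D3(BJ)/def2-SVP on the data set's geometries. The calculation gives for the breaking pair that the bond order of C8-O3 at the transition state, 0.35, is smaller than that of C6-O1, 0.42, and for the forming pair that the bond order of C8-O1 at the transition state, 0.37, and that of C6-O3, 0.39, are about the same. On the share of change in each breaking bond: C8-O3 has made 66% of its change in bond order at the transition state, and C6-O1 has made 59% of its change in bond order. On the forming bonds: C8-O1 has made 38% of its change in bond order, and C6-O3 has made 40% of its change in bond order. Over the whole ring, the four forming and breaking bonds have made 51% of their change in bond order on average. The calculation puts on the oxygens O1 with a charge of -0.66 e and O3 with a charge of -0.52 e.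

The energies need a convention: unless something else is named, an energy here is an electronic energy at B3LYP-D3/TZVP in the gas phase, and a barrier is counted from the reactant as the data set optimised it on its own. The RGD1 data set gives the energies, at B3LYP-D3/TZVP; ours, on the set's geometries, are the bond orders and charges, at B3LYP-D3(BJ)/def2-SVP; the set assigned the saddle point to this reaction with a trained classifier, and it reports no path followed from it at a DFT level. The data set lists this step in the opposite direction: the side told here as the reactant is the one that it lists as the product, and the barrier told here is counted from the data set's own energies of the saddle point and of that side. For the step the calculation gives a barrier in electronic energy at B3LYP-D3/TZVP in the gas phase (above the reactant as the data set optimised it on its own) that comes to 77.7 kcal/mol. Between the two sides it gives a reaction energy in electronic energy at B3LYP-D3/TZVP in the gas phase (between the molecules of the two sides, each as the data set optimised it on its own) that comes to -1.3 kcal/mol. For the back reaction it gives a 79.0 kcal/mol reverse barrier in electronic energy at B3LYP-D3/TZVP in the gas phase (above the product as the data set optimised it on its own).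

The verdicts, item by item. On the barrier: the blind forecast of 65.0 kcal/mol for the barrier in electronic energy at B3LYP-D3/TZVP in the gas phase (above the reactant as the data set optimised it on its own) lies 12.7 kcal/mol under the calculated value. On the position of the saddle point: the blind forecast that the transition state would be central holds: the saddle point is central. On the breaking bond at C6: the blind forecast of 1.95 Å for C6-O1 at the transition state is 0.02 Å longer than the calculated value and counts as a hit. On the forming bond at C6: the forecast of 1.98 Å for C6-O3 is 0.05 Å longer than the calculated value and counts as a hit.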